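A forecaster working blind had the two structures, the list of changing bonds, the level and the medium, and no number of the calculation. As drawn, from left to right, this step is a 1,3-dipolar cycloaddition of a nitrile oxide to an alkene. Partner A is `[O-:9][N+:7]#[C:4]C(F)(F)F`, which bears C4, N7 and O9, and partner B is `COC(=O)[C:5]1=[CH:3]CCC1=O`, which bears C3 and C5. Partner A carries a trifluoromethyl group on C4, and C4 is triply bonded to N7, which bears O9. Partner B is a five-membered ring ketone: its ring double bond joins C5 and C3, and C5 also bears the ester group. Two bonds form, C4-C3 and O9-C5, and they close a ring of five atoms: C3, C4, N7, O9 and C5. C3-C5 drops to a single bond, and C4-N7 drops to a double bond.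

The forecaster reasoned that C3 would be the electron-poor terminus of the conjugated ketone, and it mistook C4 for the more nucleophilic end of the dipole, which in a nitrile oxide is the oxygen. It concluded that the carbon-carbon bond would lead. It expected O9-C5 to lag because C5 would become a quaternary carbon bearing the ester group and the ring ketone. The forecaster guessed a distance for each forming bond, and it concluded that both would be far from their final lengths. It therefore expected an early transition state.

For the barrier, the forecaster reasoned that both partners would be electron-poor. It expected the trifluoromethyl group to lower both frontier orbitals of the dipole and the ketone and ester to do the same for the alkene. Such a pair should have a weak orbital match in either direction. The forecaster also expected the loss of translational and rotational freedom in a bimolecular step to add a large entropic cost. On both counts the forecaster guessed a single value for the barrier in free energy.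

The optimised saddle point comes next, taken one contact at a time. The calculation gives a C4-C3 distance of 2.10 Å at the transition state and a C4-C3 distance of 1.51 Å at the product end of the path. The blind forecast of 2.15 Å for C4-C3 at the transition state came out 0.05 Å too long, which counts as a hit. The oxygen end of the new ring has an O9-C5 distance of 2.51 Å and an O9-C5 distance of 1.45 Å at the product end of the path. The blind forecast of 2.45 Å for O9-C5 at the transition state came out 0.06 Å too short, which counts as a hit.

Bonding at the same geometry is the next matter. By bond order is meant the Wiberg bond order in the IAO basis, by charge the IAO charge, at B3LYP-D3(BJ)/def2-SVP. The two new bonds carry a C4-C3 bond order of 0.34 at the transition state and an O9-C5 bond order of 0.15. C4-C3 stands at 34% of its change in bond order, and O9-C5 stands at 17% of its change in bond order. On average the two forming bonds stand at 26% of their change in bond order. The blind forecast that the transition state would be early holds: this is an early transition state. The other three bonds on the list carry a C4-N7 bond order of 2.06 at the transition state, a C3-C5 bond order of 1.49 and an O9-N7 bond order of 1.50. The path has a single stage, with a synchronicity of 0.66 at the transition state.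

Energies remain. Barriers are counted from the separated molecules; unless something else is named they are given in free energy (low modes after Grimme, 1 atm), in the gas phase, at ωB97M-V/def2-TZVP//B3LYP-D3(BJ)/def2-SVP. Of the two frontier pairings, the gap from the HOMO of partner B to the LUMO of partner A at B3LYP-D3(BJ)/def2-SVP, 5.8 eV, is smaller than the gap from the HOMO of partner A to the LUMO of partner B at B3LYP-D3(BJ)/def2-SVP, 6.4 eV. The overall step carries a reaction energy of -30.8 kcal/mol in free energy (low modes after Grimme, 1 atm) between the separate, relaxed molecules of the two sides at ωB97M-V/def2-TZVP//B3LYP-D3(BJ)/def2-SVP in the gas phase. The climb to the saddle point divides into distortion and interaction: the 15.8 kcal/mol of electronic energy to distort partner A, the 5.4 kcal/mol of electronic energy to distort partner B and the electronic interaction energy of -16.4 kcal/mol between them add up to the barrier of 4.8 kcal/mol in electronic energy above the separated molecules at B3LYP-D3(BJ)/def2-SVP in the gas phase. For the barrier itself the calculation arrives at a 25.4 kcal/mol barrier in free energy (low modes after Grimme, 1 atm) above the separated molecules at ωB97M-V/def2-TZVP//B3LYP-D3(BJ)/def2-SVP in the gas phase. The blind forecast of 22.0 kcal/mol for the barrier in free energy (low modes after Grimme, 1 atm) above the separated molecules at ωB97M-V/def2-TZVP//B3LYP-D3(BJ)/def2-SVP in the gas phase came out 3.4 kcal/mol too low.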